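`C[S@@:8](=[O:9])[CH2:3][CH2:7]C=O>>C[S:8][OH:9].O=C[CH:7]=[CH2:3]`

`C[S@:8](=[O:9])[CH2:3][CH2:7]C(F)(F)C(F)(F)F>>C[S:8][OH:9].FC(F)(F)C(F)(F)[CH:7]=[CH2:3]`

The two reactions drawn here belong to one class: read from left to right, each is a sulfoxide syn elimination.

The skeleton around the reacting atoms and the bond changes are the same in the formyl member and the pentafluoroethyl member. Each starting material is a methyl sulfoxide: S8 carries a methyl group, the oxygen O9 and the methylene carbon C3. C3 is bonded to C7, and C7 carries the hydrogen H7 and one other group. In both reactions H7-O9 forms, H7-C7 breaks, C3-S8 breaks, S8-O9 drops to a single bond, and C7-C3 rises to a double bond. The one group that differs is the group on C7. In the formyl member it is an aldehyde group, a carbon bearing a hydrogen and double-bonded to an oxygen. In the pentafluoroethyl member it is a two-carbon group, with two fluorines on the carbon attached to C7 and three on the outer carbon. Either group is bonded directly to C7, one of the reacting atoms, and no bond within the group forms or breaks. Each reaction gives two molecules. One is common to both: S8 with its methyl group, bonded to O9, which now carries the former H7. The other is an alkene with C7 and C3 as its double-bonded carbons and the formyl group or the pentafluoroethyl group on C7.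

Every barrier below is an electronic energy in the gas phase; no structure is optimised anew for either level: the geometries are those of B3LYP-D3(BJ)/def2-SVP; two barriers that lie 1.0 kcal/mol or less apart count as too close to call; both members' barriers are counted from the reactant at its lowest located minimum.

At B3LYP-D3(BJ)/def2-SVP the calculation gives 13.7 kcal/mol for the formyl member and 21.8 kcal/mol for the pentafluoroethyl member; the formyl member's is the lower by 8.1 kcal/mol.

At B3LYP-D3(BJ)/def2-TZVP the barrier is 19.6 kcal/mol for the formyl member and 29.1 kcal/mol for the pentafluoroethyl member, a gap of 9.5 kcal/mol with the formyl member as the lower.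

Between B3LYP-D3(BJ)/def2-SVP and B3LYP-D3(BJ)/def2-TZVP the two barriers move by +5.9 kcal/mol (the formyl member) and +7.3 kcal/mol (the pentafluoroethyl member); with its sign, as the pentafluoroethyl member's barrier less the formyl member's, the gap reads +8.1 kcal/mol and then +9.5 kcal/mol: a move of 1.4 kcal/mol.

For the 74 pairs counted in this class, which 69 reactions make up, a gap moves by 0.7 kcal/mol in the median where a barrier moves by 6.2 kcal/mol (sizes alone), and by 1.5 kcal/mol or less in eight pairs of ten; of the 59 pairs whose gap is called at B3LYP-D3(BJ)/def2-SVP, the order is kept at B3LYP-D3(BJ)/def2-TZVP by 54, turned round by none and too close to call for 5; the count holds this pair too.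

Should a further pair of this class come up, the gap at B3LYP-D3(BJ)/def2-TZVP is estimated as the gap at B3LYP-D3(BJ)/def2-SVP, plus or minus 1.5 kcal/mol in eight cases of ten; a single barrier is another matter: its median move, 6.2 kcal/mol, is at least twice the gap's, 0.7 kcal/mol; the 1.5 kcal/mol comes from the spread of the gaps' moves and holds nothing of the error of either level.

The gap of this pair moves by 1.4 kcal/mol, which lies within the 1.5 kcal/mol of eight in ten; the order of the two holds, with the formyl member the lower at B3LYP-D3(BJ)/def2-SVP as at B3LYP-D3(BJ)/def2-TZVP.

How often such an estimate holds was counted on some computed cases of the class; for further cases it may hold less often.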